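`O=[N+]([O-])c1ccc([C:4]#[N+:7][CH2-:8])cc1.c1cc([C:6]#[CH:3])co1`

Which bonds have to be made and broken between C4, C6, C3 and C8 in `O=[N+]([O-])c1ccc([C:4]#[N+:7][CH2-:8])cc1.c1cc([C:6]#[CH:3])co1>>O=[N+]([O-])c1ccc([C:4]2=[N:7][CH2:8][CH:3]=[C:6]2c2ccoc2)cc1`?

The step drawn here, read from left to right, is a 1,3-dipolar cycloaddition of a nitrile ylide to an alkyne.

What does each molecule bring to the reacting atoms? In the nitrile ylide, a chain runs from a benzene ring through C4 and N7 to C8. C4 is attached to that ring and is joined to N7 by a triple bond as drawn. N7 carries the formal positive charge. C8 is a methylene end with two hydrogens and the formal negative charge, and it is single-bonded to N7. A nitro group stands on the benzene ring, para to C4. In the alkyne, C3 is the terminal carbon and bears one hydrogen. C6 bears a furan ring, attached through the ring carbon once removed from the ring oxygen.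

Which bonds change between these atoms? Two bonds form: C4-C6 and C8-C3. The first links the aryl-bearing end of the ylide to the furan-bearing alkyne carbon. The second links the methylene end to the terminal alkyne carbon. No bond breaks outright. C6-C3, a triple bond in the alkyne, drops to a double bond. C8-N7 is drawn single on both sides of the arrow.

What is new in the product? It holds a new five-membered ring made of C4, C6, C3, C8 and N7, with nitrogen as its one heteroatom, and N7 and C8 carry no formal charge. Within this ring, C4 has a double bond to N7 and keeps the nitrophenyl group. C6 keeps the furan ring, C3 keeps its hydrogen, and C8 keeps its two hydrogens.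

In this class two molecules meet at the saddle point; level, geometries and harmonic frequencies: B3LYP-D3(BJ)/def2-SVP, gas phase; both barriers count from the separated molecules. Added here is the change in zero-point energy, the energy that a molecule's vibrations keep even at absolute zero. The barrier goes from 3.2 kcal/mol in electronic energy to 3.8 kcal/mol with zero-point energy: by +0.6 kcal/mol. Over 31 counted reactions of the class: a median of +0.7 kcal/mol, +0.4 kcal/mol to +1.1 kcal/mol for four in five. A margin of 0.4 kcal/mol around the electronic barrier plus 0.7 kcal/mol took in at least four in five of these reactions: keep it for a further reaction. This reaction's own sum, 3.9 kcal/mol, misses the computed 3.8 kcal/mol by 0.1 kcal/mol: inside the margin.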